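The first molecule, `C[c:11]1[n:4][n:2][cH:6][n:9][n:5]1`, is a six-membered ring of four nitrogen atoms and two carbon atoms. Those carbons are C11, which carries a methyl group, and C6, which carries a hydrogen. In the second molecule, `[CH2:7]=[C:3](C)C(F)(F)F`, a double bond joins C3 to C7. C3 bears a methyl group and a trifluoromethyl group, and C7 is a methylene end.

What has to change? C11-C7 forms and C6-C3 forms. C7-C3 drops to a single bond. C11-N4, C11-N5, N2-C6 and N9-C6 drop to single bonds, and N4-N2 and N5-N9 rise to double bonds. The product is `C[C@@:3]1(C(F)(F)F)[CH2:7][C@:11]2(C)[N:4]=[N:2][C@H:6]1[N:9]=[N:5]2`, a bicyclic adduct with C11 and C6 as bridgeheads.

How high should the barrier be? The forecaster reasoned that the electron-poor ring would want an electron-rich alkene. It argued that the trifluoromethyl group on C3 would pull electron density out of the double bond, and that the methyl group on C3 would only partly make up for this. That mismatch should raise the barrier above that of a plain alkene. The forecaster judged the pairing of C3 with C6 to be the kinder one, because the quaternary carbon would form away from the methyl group on C11. Building that quaternary carbon beside the trifluoromethyl group should still cost something at the transition state.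

What should the whole step release? The forecaster reasoned that two strong new bonds would replace a weak alkene pi bond and the delocalisation of a nitrogen-rich ring. It expected the two azo units to be reasonable resting places for the nitrogen lone pairs. The bicyclic frame and the quaternary carbon should hold back part of the gain. On balance the step should run clearly downhill.

So how high is the barrier? Unless something else is named, an energy here is an electronic energy at ωB97M-V/def2-TZVP on geometries from B3LYP-D3(BJ)/def2-SVP in the gas phase, and a barrier is counted from the separated molecules. For this saddle point the calculation arrives at a 16.4 kcal/mol barrier in electronic energy above the separated molecules at ωB97M-V/def2-TZVP//B3LYP-D3(BJ)/def2-SVP in the gas phase. The blind forecast of 28.0 kcal/mol for the barrier in electronic energy above the separated molecules at ωB97M-V/def2-TZVP//B3LYP-D3(BJ)/def2-SVP in the gas phase was 11.6 kcal/mol too high.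

Where does the product lie? Between reactants and adduct the calculation places a reaction energy in electronic energy between the separate, relaxed molecules of the two sides at ωB97M-V/def2-TZVP//B3LYP-D3(BJ)/def2-SVP in the gas phase that comes to -23.5 kcal/mol. As for the energy of the whole step, the blind forecast of -26.0 kcal/mol for the reaction energy in electronic energy between the separate, relaxed molecules of the two sides at ωB97M-V/def2-TZVP//B3LYP-D3(BJ)/def2-SVP in the gas phase was 2.5 kcal/mol too low.

Does the barrier depend on the method used for the energy? With the saddle point and the minima on both sides kept as optimised at B3LYP-D3(BJ)/def2-SVP, the barrier in electronic energy above the separated molecules in the gas phase comes to 12.0 kcal/mol at B3LYP-D3(BJ)/def2-SVP, 11.1 kcal/mol at M06-2X/6-31G(d), 16.8 kcal/mol at ωB97X-D/6-311+G(d,p), 14.9 kcal/mol at ωB97X-D/def2-SVP and 16.4 kcal/mol at ωB97M-V/def2-TZVP.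

How does each of these compare with the method that made the geometries? First, set against B3LYP-D3(BJ)/def2-SVP, M06-2X/6-31G(d)//B3LYP-D3(BJ)/def2-SVP moves the barrier, counted from the separated molecules, by 0.9 kcal/mol, which counts as about the same, both in electronic energy in the gas phase. Next, set against B3LYP-D3(BJ)/def2-SVP, ωB97X-D/def2-SVP//B3LYP-D3(BJ)/def2-SVP raises the barrier, counted from the separated molecules, by 2.9 kcal/mol, both in electronic energy in the gas phase. Then, set against B3LYP-D3(BJ)/def2-SVP, ωB97X-D/6-311+G(d,p)//B3LYP-D3(BJ)/def2-SVP raises the barrier, counted from the separated molecules, by 4.8 kcal/mol, both in electronic energy in the gas phase.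

What does a surrounding continuum do? For the first medium, going from the gas phase to a conductor-like polarizable continuum model of acetonitrile at B3LYP-D3(BJ)/def2-SVP, in electronic energy, moves the barrier, counted from the separated molecules, by 0.3 kcal/mol, which counts as about the same, whereas going from the gas phase to the SMD (solvation model based on density) continuum model of acetonitrile at B3LYP-D3(BJ)/def2-SVP, in electronic energy, raises the barrier, counted from the separated molecules, by 1.2 kcal/mol. For the second medium, going from the gas phase to a conductor-like polarizable continuum model of toluene at B3LYP-D3(BJ)/def2-SVP, in electronic energy, moves the barrier, counted from the separated molecules, by 0.0 kcal/mol, which counts as about the same, whereas going from the gas phase to the SMD (solvation model based on density) continuum model of toluene at B3LYP-D3(BJ)/def2-SVP, in electronic energy, raises the barrier, counted from the separated molecules, by 2.7 kcal/mol.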